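Start at the reactant end of the path, before any bond has started to change. The step as drawn: `FC(F)[C:6]1=[C:3](Cl)[CH2:9][C:8](=[O:7])[CH2:1]1>>[O+:7]#[C-:8].FC(F)[C:6]([C:3](Cl)=[CH2:9])=[CH2:1]`. As drawn, from left to right, this step is a cheletropic loss of carbon monoxide from a cyclic ketone to a diene.

Notes on the reactant. It is one ring of five carbons, read round as C6, C3, C9, C8, C1 and back to C6. C8 is the ketone carbon, with O7 doubly bonded to it. C9 and C1 are the two methylene carbons, one on each side of C8, each with two hydrogens. C3 and C6 are the alkene carbons of the ring, joined by the drawn double bond.

Now the substituents. C3 carries a chlorine atom. C6 carries a difluoromethyl group, a carbon with two fluorines and one hydrogen. Neither group stands on C8 or on a methylene carbon. Each stands on a neighbour of a methylene carbon: the chlorine-bearing C3 is bonded to C9, and the difluoromethyl-bearing C6 is bonded to C1. So the two sides of the ring differ as drawn, and C9-C8 and C1-C8 are two different bonds.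

What has to change: C9-C8 breaks and C1-C8 breaks. That makes two bonds that break, both at C8, and this carbon departs with O7 as a separate molecule, carbon monoxide. That product is drawn with a triple bond, a formal plus charge on O7 and a formal minus charge on C8. C8-O7, drawn double in the ketone, is drawn triple there. No bond forms between atoms that are unbonded in the reactant. The rest of the change lies in bonds the ring already has. C9-C3 rises to a double bond. C6-C1 rises to a double bond. C3-C6 drops to a single bond.

The ring is gone at the product end. What remains is the diene, an open chain of four carbons, C9, C3, C6, C1, with a double bond at each end of the chain. Its two terminal carbons are the former methylene carbons, each with its two hydrogens. The chlorine stays on C3 and the difluoromethyl group stays on C6.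

Counted from the minimum at the reactant end of the path, the energies are electronic, at B3LYP-D3(BJ)/def2-SVP in the gas phase; how far a bond has come is measured by the share made of its change in Wiberg bond order from end to end of the path. The step has a barrier of 55.6 kcal/mol and a reaction energy of +30.1 kcal/mol. At the saddle point C9-C8 measures 2.18 Å (bond order 0.37) and C1-C8 measures 2.09 Å (bond order 0.43). 58%: so far, on the mean, the two breaking bonds have come at the saddle point; over 333 steps of the class, computed alike, the median is 58%, and the middle eight tenths run from 56% to 60%: this step lies inside that span. These steps split at their median reaction energy, +28.4 kcal/mol: the less uphill half has its saddle points at a median of 57%, the other half at 58%: within a point of each other: in this class the two halves do not part; this step is of the more uphill half. Three classes computed alike, in the order of their median reaction energies, each with that median and with the median of how far the bonds have come at its saddle points: 57 steps of the kind a 1,3-dipolar cycloaddition of an azomethine imine to an alkyne: -58.7 kcal/mol, 24%; 209 steps of the kind a four-electron ring opening of a 2H-oxete: -27.6 kcal/mol, 48%; this step's own class, 333 steps: +28.4 kcal/mol, 58%. A next step of this step's class has 2 points to allow for around the class's median: eight of ten or more of its steps keep within that.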